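Look at the drawing with me: `C[C:2](C)=[C:7]=O.CC(C)OC[C:1]#[CH:9]>>CC(C)OC[C:1]1=[CH:9][C:7](=O)[C:2]1(C)C`. What sits at the labelled atoms? In the ketene on the left, C2 carries two methyl groups, and C7, the central carbon, is joined by double bonds to C2 and to the oxygen. The other molecule is an alkyne that is also an isopropyl ether: C9 is its terminal carbon and bears one hydrogen, and C1 bears the methylene group that links the triple bond to the ether oxygen.

As drawn, from left to right, this step is a [2+2] cycloaddition of a ketene with an alkyne to a cyclobutenone.

What does the right-hand side hold? One molecule, with a four-membered ring. C1 and C9 are the carbons of its ring double bond, C7 is its carbonyl carbon, and C2 is the ring carbon with the two methyl groups. Which bonds are new? Two bonds form: C2-C1, from the methyl-bearing end of the ketene to the substituted alkyne carbon, and C7-C9, from the central ketene carbon to the terminal alkyne carbon. And what is lost? C2-C7 drops to a single bond, and C9-C1 drops to a double bond.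

Throughout this class two molecules become one; for both reaction energies the reactant side's energy is taken off the product side's: a difference between the separate, relaxed molecules of the two sides; geometries, harmonic frequencies and energies are all computed at B3LYP-D3(BJ)/def2-SVP in the gas phase; each species counts as an ideal gas at 1 atm, 298.15 K. For this step the calculation gives a reaction energy of -48.3 kcal/mol in electronic energy and of -31.4 kcal/mol in free energy: its correction is +16.9 kcal/mol. The entropy term alone comes to +14.1 kcal/mol: the product is one molecule where two moved and turned freely, and that motion is now vibration; beside the entropy term stands +2.8 kcal/mol of zero-point energy and thermal enthalpy. Across all classes, over 22,021 computed steps in which two molecules become one (none larger than 28 non-hydrogen atoms), the median of the corrections is +18.1 kcal/mol and four in five fall between +16.1 kcal/mol and +19.7 kcal/mol; for a similar step of a class not counted here: add 18.1 kcal/mol to its electronic reaction energy; margin 2.0 kcal/mol. That count is mostly of cycloadditions, though, and a whole class of any kind can lie outside its margin, often at about 15 kcal/mol. Counting this class alone, 76 steps give a median correction of +15.9 kcal/mol, four in five between +15.0 kcal/mol and +17.3 kcal/mol; this step lies inside that range. The reaction energy in free energy of a further step of this class is estimated by its electronic reaction energy plus 15.9 kcal/mol, the margin being 1.4 kcal/mol, that range's farthest reach from its median; both margins are on the correction between the two kinds of energy, neither on the level's own error. For this step the coarser estimate is -30.2 kcal/mol, the computed value -31.4 kcal/mol: 1.2 kcal/mol away, inside the coarser rule's margin of 2.0 kcal/mol. The class's rule on this step: -48.3 kcal/mol plus 15.9 kcal/mol gives -32.4 kcal/mol, 1.0 kcal/mol from the computed -31.4 kcal/mol, inside the class's margin of 1.4 kcal/mol; on this step the class's rule is the closer of the two.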